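`COC[N:1]=[N+:7]=[N-:2].C/[CH:8]=[CH:9]/C1OCCO1`

Two bonds have to be made here, N1-C9 and N2-C8, and no bond is drawn as breaking: `COC[N:1]=[N+:7]=[N-:2].C/[CH:8]=[CH:9]/C1OCCO1>>COC[N:1]1[N:7]=[N:2][C@@H:8](C)[C@@H:9]1C1OCCO1`. The step drawn here, read from left to right, is a 1,3-dipolar cycloaddition of an azide to an alkene. The azide `COC[N:1]=[N+:7]=[N-:2]` carries a methoxymethyl group on N1, and its chain of three nitrogen atoms runs N1, N7, N2, with N7 formally positive and N2 formally negative. N7 stands between the two ends of that chain and takes no new bond in the drawing. The alkene `C/[CH:8]=[CH:9]/C1OCCO1` has a methyl group on C8 and a cyclic acetal on C9. That acetal is a five-membered ring with two oxygen atoms. Each alkene carbon takes one nitrogen: C9 goes to N1 and C8 goes to N2. The drawn product `COC[N:1]1[N:7]=[N:2][C@@H:8](C)[C@@H:9]1C1OCCO1` holds a new five-membered ring of three nitrogen atoms and two carbon atoms. In that drawing C9-C8 drops to a single bond, N1-N7 drops to a single bond, and N7-N2 appears as a double bond on both sides. The methoxymethyl group and the acetal stand outside the bonds that change. C8 and C9 are drawn as stereocentres in the product.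

What the drawing leaves open is the height and the place of the barrier, and how far the new bonds have come at its top. Throughout, energies are given in electronic energy at B3LYP-D3(BJ)/def2-SVP in the gas phase and a barrier is counted from the complex of the two partners, unless something else is named. For the bonds, the bond orders are of Wiberg's kind, in the IAO basis and the charges are IAO charges.

Along the path the pairs to watch are N1 with C9 and N2 with C8: at 23% of the stretch of the path in which the bonds change, the electronic energy at B3LYP-D3(BJ)/def2-SVP in the gas phase is 16.1 kcal/mol above the complex of the two partners, with N1-C9 at 2.35 Å (bond order 0.13), N2-C8 at 2.38 Å (0.14). At the transition state N1, N7, N2, C8 and C9 form a ring of five atoms. Where on the path does that transition state lie? The transition state comes at 46% of the stretch of the path in which the bonds change. How high is it? The calculation gives a 19.9 kcal/mol barrier at B3LYP-D3(BJ)/def2-SVP in the gas phase, in electronic energy, above the complex of the two partners. Beside it stands a 25.0 kcal/mol barrier at ωB97M-V/def2-TZVP//B3LYP-D3(BJ)/def2-SVP in the gas phase, in electronic energy, above the complex of the two partners. How far have the two forming bonds changed at that point? At the transition state the two forming bonds stand, on average, at 35% of their change in bond order; under 40% counts as early and over 60% as late, so it is early; the per cent of the stretch measures something else, the place on the way. The path runs in one stage.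

Then the bonds to read are again N1-C9 and N2-C8: at 98% of the stretch of the path in which the bonds change, the electronic energy at B3LYP-D3(BJ)/def2-SVP in the gas phase is 10.2 kcal/mol below the complex of the two partners, with N1-C9 at 1.61 Å (bond order 0.89), N2-C8 at 1.53 Å (0.95). From the point at 98% of that stretch the energy has 12.6 kcal/mol yet to fall to the minimum at the product end of the path. The step has a -22.8 kcal/mol reaction energy at B3LYP-D3(BJ)/def2-SVP in the gas phase, in electronic energy, between the minima at the two ends of the path.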